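Start with the ring in which the bonds change, and take the reaction as drawn: `CCC/[CH:7]=[CH:4]/[O:9][CH2:1][CH:5]=[CH2:2]>>CCC[C@@H:7]([CH2:2][CH:5]=[CH2:1])[CH:4]=[O:9]`. At the transition state the six reacting atoms C7, C4, O9, C1, C5 and C2 form a chair. What do you see in the reactant? You see an open chain. C7 carries a propyl group and has a double bond to C4. C4 is bonded to the oxygen O9, O9 to the methylene carbon C1, and C1 to C5, and C5 has a double bond to the terminal carbon C2. Trace that chain with your finger, and you find C7 at one end of the six atoms and C2 at the other.

What has to happen to reach the product? Look at the new connection: C7-C2 forms. Look at what is missing on the right of the arrow: O9-C1 breaks. Now the double bonds. C7-C4 drops to a single bond, and C5-C2 drops to a single bond. C4-O9 rises to a double bond, and C1-C5 rises to a double bond. All six changes belong to this one step.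

What do you hold at the end? C7 bears a hydrogen, the propyl group, the aldehyde group made of C4 and O9, and the methylene carbon C2. C5 is bonded to both C1 and C2 on each side of the arrow, and so the terminal carbon of the reactant, C2, has become a methylene, while the methylene C1 has become the terminal carbon of the new double bond. C4 likewise keeps both of its neighbours, C7 and O9.

How high is the barrier of this step? Each number in a solvent rests on single points at the gas-phase geometries, in electronic energy at B3LYP-D3(BJ)/def2-SVP, and is set against the gas phase; the barrier is counted from the minimum at the reactant end of the path; up to 0.5 kcal/mol counts as about the same. The calculation gives the chair saddle point a barrier of 25.2 kcal/mol in the gas phase. In the conductor-like model acetonitrile lowers the barrier by 1.0 kcal/mol and toluene lowers it by 0.5 kcal/mol: the second counts as about the same as in the gas phase. In SMD acetonitrile lowers the barrier by 0.8 kcal/mol and toluene lowers it by 0.5 kcal/mol: the second counts as about the same as in the gas phase. For each solvent the two continuum models, the conductor-like one and SMD, give barriers within 0.5 kcal/mol of each other. The charges are IAO charges. The labelled atoms are C7, C4, O9, C1, C5 and C2, the six atoms of the chain as drawn, and at them C7-C2 forms, O9-C1 breaks, C7-C4 and C5-C2 drop to single bonds, and C4-O9 and C1-C5 rise to double bonds. Signs aside, the labelled atoms bear 0.17 e more charge at the transition state than at the reactant end of the path. Of every 100 steps computed alike whose labelled atoms bear over 0.10 e more charge, signs aside, at the transition state, acetonitrile in the conductor-like model lowers the barrier in 64, leaves it about the same in 20 and raises it in 16: this step is one of the 64 with the lower barrier; in SMD acetonitrile lowers this step's barrier.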